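`[H]/N=[C:7]1\[C-:6](C)[C@@H:4](C)[NH2+:1]1`

Let us take the bonds before anything else. One bond is lost here: N1-C4 breaks. No new bond is made between atoms that were apart. Look at the reactant, `[H]/N=[C:7]1\[C-:6](C)[C@@H:4](C)[NH2+:1]1`. You see a ring of four atoms: N1, C4, C6 and C7. N1 is drawn as an ammonium nitrogen with a positive formal charge. C6 is drawn as a carbanion with a negative formal charge, and it carries a methyl group. C4 carries a methyl group and a hydrogen. C7 sits between N1 and C6 and holds the imine nitrogen outside the ring.

Now the product, `[H]/N=[C:7](\[C:6](C)=[CH:4]/C)[NH2:1]`. The ring is gone and the formal charges are gone with it. N1 has become a plain amino group, still attached to C7. C6-C4 rises to a double bond. What about C7-C6 and C7-N1? Both are drawn single on either side of the arrow, and I leave them there.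

What is open, then? You can ask three things. Where on the way does the top of the energy profile lie? How high is it? And how long is the bond from N1 to C4 at chosen points between ring and open chain?

Two conventions are needed for reading what comes. On the bonds: by bond order is meant the Wiberg bond order in the IAO basis, by charge the IAO charge. On the energies: what follows is electronic energy at B3LYP-D3(BJ)/def2-SVP in the gas phase wherever nothing else is named, with each barrier counted from the minimum at the reactant end of the path.

Start the walk from the ring. The thing to watch is the distance between the ammonium nitrogen and the ring carbon that bears the hydrogen. In the calculation, 23% into the stretch of the path in which the bonds change, the electronic energy at B3LYP-D3(BJ)/def2-SVP in the gas phase stands at 12.8 kcal/mol above the minimum at the reactant end of the path; N1-C4 is 1.81 Å long (bond order 0.68).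

Is that point the top? Ask the calculation where the top is: the transition state lies at 33% of the stretch of the path in which the bonds change. As to its character, judged by how far the bond changes have come, the transition state is early. Are there any halts along the way? The calculation finds that the path runs in one stage.

Next you want a mark for the breaking bond itself. How far along does the scission stand at its midpoint? By the calculation, N1-C4 reaches half of its change at 41% of the stretch of the path in which the bonds change.

Carry on toward the open chain and keep your eye on the same two atoms, nitrogen and carbon, now on opposite ends of what was a ring. The calculation places you here: 75% into the stretch of the path in which the bonds change, the electronic energy at B3LYP-D3(BJ)/def2-SVP in the gas phase stands at -2.4 kcal/mol above the minimum at the reactant end of the path; N1-C4 is 2.21 Å long (bond order 0.14).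

That leaves the height. How high is the climb out of the ring? For the path just walked, the calculation gives a barrier of 14.0 kcal/mol in electronic energy above the minimum at the reactant end of the path at B3LYP-D3(BJ)/def2-SVP in the gas phase. Does a second method on the same geometries give its own figure? It does, and what the calculation gives there is a barrier of 16.3 kcal/mol in electronic energy above the minimum at the reactant end of the path at ωB97M-V/def2-TZVP//B3LYP-D3(BJ)/def2-SVP in the gas phase.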